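`FC(F)(F)[C:8](/[CH:4]=[CH:7]/CCC[CH:9]=[CH2:5])=[CH2:6]`

The forecaster thought first of a diene. It pictured that diene in the four carbons C6, C8, C4 and C7. It thought of the terminal alkene at C9 and C5 as the partner. Before we go on, you should have the step in front of you, as drawn: `FC(F)(F)[C:8](/[CH:4]=[CH:7]/CCC[CH:9]=[CH2:5])=[CH2:6]>>FC(F)(F)[C:8]1=[CH:4][C@H:7]2CCC[C@H:9]2[CH2:5][CH2:6]1`.

As drawn, from left to right, this step is an intramolecular Diels-Alder reaction.

What can you read off the drawing alone? The trifluoromethyl group stands on C8. A chain of three methylene groups links C7 to C9, and C9 is doubly bonded to the terminal carbon C5. Two bonds form, C7-C9 and C6-C5. C4-C8 rises to a double bond, while C7-C4, C8-C6 and C9-C5 each drop to a single bond. The product has a six-membered ring fused to a five-membered ring.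

Now follow the forecaster's reasoning, starting with the barrier. What did it make of the substituents? The forecaster reasoned that the trifluoromethyl group would make the diene electron-poor. It expected no good donor-acceptor pairing with a plain terminal alkene. The forecaster concluded that a near-neutral step of this kind would keep the barrier up. It expected the tether to spare much of the entropy penalty that an intermolecular version would pay. The short tether should also force the alkene into an awkward approach. The forecaster thought the diene would have to adopt the s-cis conformation, and mistakenly pictured the trifluoromethyl group turned inward, though a group on C8 points outward in that conformation. In the forecaster's picture, that turn should cost some extra energy.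

And the two new bonds? The forecaster expected a concerted but asynchronous transition state. The forecaster reasoned that C7-C9 would be the more advanced bond. It judged that the tether and the more substituted ends would favour that bond. C6-C5 was expected to lag, with C6 next to the carbon that bears the trifluoromethyl group. Both bonds should still be long next to the product, and the forecaster pictured a carbon skeleton only partly pyramidalized. The forecaster concluded that the transition state would be central between reactant and product.

Now to the calculation, and first to its terms: energies are given in free energy (low modes after Grimme, 1 atm) at ωB97M-V/def2-TZVP//B3LYP-D3(BJ)/def2-SVP in the gas phase and a barrier is counted from the minimum at the reactant end of the path, unless something else is named.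

How high is the climb? The calculation gives a 25.1 kcal/mol barrier above the minimum at the reactant end of the path, in free energy (low modes after Grimme, 1 atm) at ωB97M-V/def2-TZVP//B3LYP-D3(BJ)/def2-SVP in the gas phase. The blind forecast of 28.0 kcal/mol for the barrier in free energy (low modes after Grimme, 1 atm) above the minimum at the reactant end of the path at ωB97M-V/def2-TZVP//B3LYP-D3(BJ)/def2-SVP in the gas phase proved 2.9 kcal/mol too high.

What do you get for the step as a whole? Across it comes a reaction energy that comes to -36.9 kcal/mol between the minima at the two ends of the path, in free energy (low modes after Grimme, 1 atm) at ωB97M-V/def2-TZVP//B3LYP-D3(BJ)/def2-SVP in the gas phase. And how many stages do you have to think about? The path has a single stage.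

So go to the saddle point and look at the two new bonds, one at a time. Take the tethered bond: the optimised structure has C7-C9 at 2.38 Å at the transition state. The forecast of 2.12 Å for C7-C9 proved 0.26 Å too short.

Next, the bond between the two terminal carbons, where you find C6-C5 at 2.15 Å. The forecast of 2.40 Å for C6-C5 proved 0.25 Å too long.

What are those distances heading for? The product has C7-C9 at 1.55 Å at the product end of the path and C6-C5 at 1.53 Å.

How far have the bonds come at the saddle point? Take note of the convention: bond orders are Wiberg bond orders in the IAO basis and charges are IAO charges, at B3LYP-D3(BJ)/def2-SVP. The two forming bonds show a C7-C9 bond order of 0.28 at the transition state and a C6-C5 bond order of 0.41. Inside the diene unit you read a C4-C8 bond order of 1.33, a C7-C4 bond order of 1.53 and a C8-C6 bond order of 1.44. Put the forming bonds on a scale from reactant to product: C7-C9 has covered 29% of the way to its product bond order, and C6-C5 has covered 41% of the way to its product bond order. The two forming bonds have made 35% of their change in bond order on average. The calculation also yields a synchronicity of 0.83 at the transition state.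

So where on the path does the saddle point stand? The blind forecast that the transition state would be central does not hold: the transition state is early.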